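In `CO[C:7]1=[C:6](C)[CH2:3][C:9](=O)[O:1][CH2:5]1>>CO[C:7]([C:6](C)=[CH2:3])=[CH2:5].O=[C:9]=[O:1]`, a methoxy group sits on C7 and a methyl group on C6, the two carbons of the ring double bond, while C9 carries a carbonyl oxygen and C3 and C5 are methylene carbons. As drawn, from left to right, this step is a retro-hetero-Diels-Alder loss of carbon dioxide from a 3,6-dihydro-2-pyranone to a diene. The reactant `CO[C:7]1=[C:6](C)[CH2:3][C:9](=O)[O:1][CH2:5]1` is a cyclic ester whose six-membered ring is made up of one oxygen atom and five carbon atoms. On the product side stand two separate molecules: the diene `[CH2:3]=[C:6](C)[C:7](=[CH2:5])OC`, an open chain of four carbons with the methoxy group and the methyl group on its two inner carbons, and carbon dioxide `O=[C:9]=[O:1]`. Two bonds of the ring break, C3-C9 and C5-O1, and no new bond joins atoms that were apart in the reactant. The new bonds of the product side are double bonds between atoms already joined. C3-C6 rises to a double bond, and C7-C5 rises to a double bond, while C6-C7 drops to a single bond. C3 and C5 are the two methylene ends of the diene, C3 on the carbon bearing the methyl group and C5 on the carbon bearing the methoxy group. Carbon dioxide consists of C9, O1 and the carbonyl oxygen of the ester, and O1-C9 rises to a double bond. In this class one molecule becomes two; both reaction energies are taken between the separate, relaxed molecules of the two sides, the reactant side's energy being taken off the product side's; everything here is at B3LYP-D3(BJ)/def2-SVP in the gas phase, the geometries and harmonic frequencies too. This step's reaction energy is -1.8 kcal/mol in electronic energy and -4.9 kcal/mol with zero-point energy: a correction of -3.1 kcal/mol. The correction is a change in zero-point energy, the energy that every vibration keeps even at absolute zero: where one molecule splits, some of its vibrations turn into translation and rotation of the two parts, which takes from the product side's zero-point energy. Taking every class together, over 8,144 computed steps in which one molecule becomes two, none larger than 24 non-hydrogen atoms, the median correction is -3.8 kcal/mol, four in five from -5.0 kcal/mol to -2.4 kcal/mol; without a class to go by, the estimate is the electronic reaction energy less 3.8 kcal/mol, give or take 1.4 kcal/mol. The 492 steps counted for this class have their median correction at -3.6 kcal/mol, and four in five of the corrections lie between -3.9 kcal/mol and -3.3 kcal/mol; this step's own correction lies over that range. The finer rule puts the reaction energy with zero-point energy of a further step of the class at its electronic reaction energy less 3.6 kcal/mol, margin 0.3 kcal/mol, that range's farthest reach from its median; neither margin says how accurate a reaction energy is at this level: each measures the spread of the correction. This step by the coarser rule: -5.6 kcal/mol, against -4.9 kcal/mol from the calculation, a gap of 0.7 kcal/mol, inside that rule's margin of 1.4 kcal/mol. The class's rule yields -1.8 kcal/mol less 3.6 kcal/mol, that is -5.4 kcal/mol, and leaves 0.5 kcal/mol to the computed -4.9 kcal/mol: outside the class's margin of 0.3 kcal/mol; on this step the class's rule is the closer of the two.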